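`COC(=O)[C@@H:4]([CH3:1])[O:6][C:8](C(F)(F)F)=[O:2]>>COC(=O)[CH:4]=[CH2:1].FC(F)(F)[C:8](=[O:6])[OH:2]`

`CN(C)C(=O)[C@H:4]([CH3:1])[O:6][C:8](C(F)(F)F)=[O:2]>>CN(C)C(=O)[CH:4]=[CH2:1].FC(F)(F)[C:8](=[O:6])[OH:2]`

The pair shown is made of two reactions of a single class: from left to right as drawn, an ester pyrolysis (syn elimination of an acid from a carboxylic or carbonic ester) each time.

One group is swapped: the methoxycarbonyl group on C4 of the 1-(methoxycarbonyl)ethyl member is a dimethylcarbamoyl group on C4 of the 1-(dimethylcarbamoyl)ethyl member. Left-hand side, each member: a single molecule, a trifluoroacetate ester. C4 carries that group, a hydrogen, O6 and the methyl carbon C1, one of whose hydrogens is H1. O6 is bonded to C8, which carries a trifluoromethyl group and the carbonyl oxygen O2. Right-hand side, each member: two separate molecules. One is the alkene with its double bond between C1 and C4 and the swapped group on C4. The other is trifluoroacetic acid, identical for both members, with the former H1 on O2. Bond changes, the same in both members: H1-O2 is the new bond; H1-C1 and C4-O6 are gone. C1-C4 rises to a double bond, O6-C8 rises to a double bond, and C8-O2 drops to a single bond. C4 is one of the atoms whose bonds change: on both sides the swapped group sits directly on that atom, and on the right it belongs to the alkene.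

The four numbers rest on the structures optimised in the gas phase; what is compared throughout is the electronic reaction energy at B3LYP-D3(BJ)/def2-SVP; which member has the lower, that is the more negative, reaction energy is said only for differences above 1.0 kcal/mol; either member's reaction energy is a difference between the separate, relaxed molecules of the two sides: right-hand side less left-hand side.

The reaction energies in the gas phase are 20.0 kcal/mol (the 1-(methoxycarbonyl)ethyl member) and 21.8 kcal/mol (the 1-(dimethylcarbamoyl)ethyl member), so that the 1-(methoxycarbonyl)ethyl member lies 1.8 kcal/mol lower.

For the reaction energy in a conductor-like polarizable continuum model of acetonitrile the calculation returns 16.3 kcal/mol for the 1-(methoxycarbonyl)ethyl member and 17.9 kcal/mol for the 1-(dimethylcarbamoyl)ethyl member, so that the 1-(methoxycarbonyl)ethyl member lies 1.6 kcal/mol lower.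

On paper, the 1-(dimethylcarbamoyl)ethyl member's reaction forwards and the 1-(methoxycarbonyl)ethyl member's backwards add up to an exchange, whose energy is the 1-(dimethylcarbamoyl)ethyl member's reaction energy less the 1-(methoxycarbonyl)ethyl member's.

On going from the gas phase to the conductor-like model of acetonitrile the reaction energy of the 1-(methoxycarbonyl)ethyl member shifts by -3.7 kcal/mol, the one of the 1-(dimethylcarbamoyl)ethyl member by -3.9 kcal/mol; the difference reads +1.8 kcal/mol in the gas phase and +1.6 kcal/mol in the conductor-like model of acetonitrile and so changes by 0.2 kcal/mol.

The count for this class covers 156 pairs built from 168 reactions: a pair's difference changes by a median of 0.3 kcal/mol, against 2.9 kcal/mol for a reaction energy alone, both as sizes; in eight pairs out of ten the change is 0.6 kcal/mol or less; ranking is possible in the gas phase for 87 pairs: in the conductor-like model of acetonitrile the ranking comes out the same in 75, opposite in none, too close to call in 12; this pair was itself counted.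

For a pair of the class that was not counted, the difference in the gas phase serves as the estimate in the conductor-like model of acetonitrile, to within 0.6 kcal/mol eight times out of ten; the lower member stays the lower in 75 of 87 pairs that can be ranked; for a single reaction energy the median shift is 2.9 kcal/mol, two times the difference's 0.3 kcal/mol or more; agreement between the two settings is counted; the accuracy of the continuum model is a separate matter.

The rule, applied to this pair, misses by 0.2 kcal/mol, within the 0.6 kcal/mol allowed; and the 1-(methoxycarbonyl)ethyl member keeps the lower reaction energy from the gas phase to the conductor-like model of acetonitrile.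

How often such an estimate holds was counted on some computed cases of the class; for further cases it may hold less often.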